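What barrier and what transition state belong to the step `Fc1ccc([C:5]#[N+:1][CH2-:3])cc1.O=C1OC[CH:7]=[CH:8]1>>O=C1OC[C@@H:7]2[CH2:3][N:1]=[C:5](c3ccc(F)cc3)[C@H:8]12`?

The forecaster thought that the dipole would be electron rich and that the ester carbonyl would leave the alkene electron poor. The step drawn here, read from left to right, is a 1,3-dipolar cycloaddition of a nitrile ylide to an alkene. Partner A is `[CH2-:3][N+:1]#[C:5]c1ccc(F)cc1`, which bears N1, C3 and C5, and partner B is `O=C1[CH:8]=[CH:7]CO1`, which bears C7 and C8.

The drawings settle the atoms involved. In partner A the chain runs from C5, which carries the fluorophenyl ring, through N1 to the methylene carbon C3. N1 bears the formal positive charge and C3 the formal negative one. In partner B, C7 and C8 share the ring double bond, and C8 is joined to the carbonyl carbon of the lactone ring. Two bonds form, C5-C8 and C3-C7, while C8-C7 drops to a single bond and N1-C5 drops from a triple to a double bond. The product `O=C1OC[C@@H]2CN=C(c3ccc(F)cc3)[C@H]12` has two fused five-membered rings.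

The forecaster argued, probably mistakenly, that C3 would carry the nucleophilic character of the dipole, which in such a nitrile ylide usually lies more on the nitrile carbon, C5. On the same probably mistaken premise, it reasoned that C5 would be the harder, more electrophilic end. C7 was thought to be the electrophilic beta position of the unsaturated ester. The forecaster expected C3 to reach toward C7 as the main contact, while C5 would approach C8 more loosely. From this pairing one would expect C3-C7 to be clearly the shorter of the two forming bonds and C5-C8 noticeably the longer. The forecaster concluded that a reactive dipole on an activated alkene would keep the barrier down. Because the dipole should be very reactive, the transition state should come early along the path.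

Now to the calculation, and to the shape of the path. The path runs in one stage. Here the level is M06-2X/def2-TZVP//B3LYP-D3(BJ)/def2-SVP in the gas phase, energies are told in free energy (harmonic, 1 atm) and a barrier is measured from the complex of the two partners, save where something else is named. The climb to the saddle point comes out as a barrier of 10.1 kcal/mol above the complex of the two partners, in free energy (harmonic, 1 atm) at M06-2X/def2-TZVP//B3LYP-D3(BJ)/def2-SVP in the gas phase. The blind forecast of 13.0 kcal/mol for the barrier in free energy (harmonic, 1 atm) above the complex of the two partners at M06-2X/def2-TZVP//B3LYP-D3(BJ)/def2-SVP in the gas phase proved 2.9 kcal/mol too high. Beyond the saddle point comes a reaction energy of -56.0 kcal/mol between the minima at the two ends of the path, in free energy (harmonic, 1 atm) at M06-2X/def2-TZVP//B3LYP-D3(BJ)/def2-SVP in the gas phase.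

The geometry of the saddle point is the next question. The optimised structure has C5-C8 at 2.46 Å at the transition state. The forecast of 2.62 Å for C5-C8 proved 0.16 Å too long. The second new bond stands at C3-C7 at 2.45 Å. The forecast of 2.22 Å for C3-C7 proved 0.23 Å too short. Put side by side, C5-C8 at the transition state, 2.46 Å, and C3-C7, 2.45 Å, are about the same. In the finished ring the calculation has C5-C8 at 1.54 Å at the product end of the path and C3-C7 at 1.54 Å.

Which orbitals face each other across the gap between the partners? Partner A offers the HOMO of partner A at -5.5 eV at B3LYP-D3(BJ)/def2-SVP and the LUMO of partner A at -1.6 eV at B3LYP-D3(BJ)/def2-SVP. Partner B offers the HOMO of partner B at -7.6 eV at B3LYP-D3(BJ)/def2-SVP and the LUMO of partner B at -1.5 eV at B3LYP-D3(BJ)/def2-SVP. For the two possible pairings, the gap from the HOMO of partner B to the LUMO of partner A at B3LYP-D3(BJ)/def2-SVP, 6.0 eV, is larger than the gap from the HOMO of partner A to the LUMO of partner B at B3LYP-D3(BJ)/def2-SVP, 4.0 eV.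

Where does the charge go? Charges are IAO charges and bond orders are Wiberg bond orders in the IAO basis, at B3LYP-D3(BJ)/def2-SVP. Partner A has given up 0.17 e of charge at the transition state, and partner B has taken up 0.17 e of charge at the transition state.

What does it cost to bring each partner into place? The electronic distortion energy of partner B at B3LYP-D3(BJ)/def2-SVP in the gas phase, 4.3 kcal/mol, is smaller than that of partner A, 10.6 kcal/mol. Once distorted, the two partners meet with an electronic interaction energy of -19.2 kcal/mol between the two distorted partners at the transition state at B3LYP-D3(BJ)/def2-SVP in the gas phase.

How far has the bonding come at the saddle point? The new bonds show C5-C8 with a bond order of 0.19 at the transition state and C3-C7 with a bond order of 0.26. Two bonds of the partners stand at C8-C7 with a bond order of 1.59 and C3-N1 with a bond order of 1.42. C5-C8 has covered 19% of the way to its product bond order, and C3-C7 has covered 25% of the way to its product bond order. On average the two forming bonds stand at 22% of their change in bond order, with a synchronicity of 0.86 at the transition state. The blind forecast that the transition state would be early holds: the transition state is early.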